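`C[CH:3](C)[C:8](C)(C)[S@@:4](C)=[O:1]`

Two methyl groups and the hydrogen H3 sit on C3, and two methyl groups and the sulfur S4 sit on its neighbour C8, as the drawn reaction has it: `C[CH:3](C)[C:8](C)(C)[S@@:4](C)=[O:1]>>C[C:3](C)=[C:8](C)C.C[S:4][OH:1]`. As drawn, from left to right, this step is a sulfoxide syn elimination. The reactant `C[CH:3](C)[C:8](C)(C)[S@@:4](C)=[O:1]` is a single molecule, a sulfoxide whose S4 also bears a methyl group and the oxygen O1, drawn with a double bond. H3 passes from C3 to O1: the H3-C3 bond breaks and the H3-O1 bond forms. The C8-S4 bond breaks as well, C3-C8 rises to a double bond, and S4-O1 drops to a single bond. The alkene `C[C:3](C)=[C:8](C)C` has two methyl groups on each of C3 and C8. The second product `C[S:4][OH:1]`, a sulfenic acid, has S4 bonded to a methyl group and to O1, and O1 bonded to the former H3. A barrier is counted from the reactant at its lowest located minimum; barriers are told in electronic energy, at B3LYP-D3(BJ)/def2-SVP; every structure stays as optimised in the gas phase; a solvent model changes the energy alone. The barrier of this step is 22.7 kcal/mol in the gas phase, 23.8 kcal/mol in a conductor-like polarizable continuum model of toluene; the shift with the change of medium is +1.1 kcal/mol. With 106 steps of this class counted, a median shift of +1.1 kcal/mol is found, and a span of +0.4 kcal/mol to +1.6 kcal/mol for eight of ten; this step belongs to those counted and lies within that span. Turning to a further step of this class, its barrier in the gas phase plus 1.1 kcal/mol stands for the one in the conductor-like model of toluene; the margin that goes with the estimate is 0.7 kcal/mol (so far does the span reach from its median); the margin tells how well the one medium's barrier can stand in for the other's, nothing on the continuum model's accuracy; the margin of this class is larger than half of its median shift (0.7 kcal/mol against 1.1 kcal/mol): in eight of ten counted steps the barrier shifts the same way, by +0.4 kcal/mol at one end and +1.6 kcal/mol at the other. Put to this step, the rule gives 22.7 kcal/mol plus 1.1 kcal/mol, or 23.8 kcal/mol: to the tenth the barrier computed in the conductor-like model of toluene; without the 1.1 kcal/mol of the rule the gap is 1.1 kcal/mol. B3LYP-D3(BJ)/def2-SVP puts this step's gas-phase barrier too low: on the same geometries ωB97M-V/def2-TZVP gives 35.8 kcal/mol.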